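Start with the drawing: `CC(=O)O[C@H:4]1[CH2:2][C:7](c2ccccc2)=[N:1]1>>CC(=O)O/[CH:4]=[N:1]\[C:7](c1ccccc1)=[CH2:2]`. The ring in the reactant is four-membered. C4 carries an acetoxy group and one hydrogen, and C7 carries a phenyl group. C2 is a methylene with no substituent, bonded to both C4 and C7. N1 is bonded to C4 by a single bond and to C7 by a double bond.

The step drawn here, read from left to right, is a four-electron ring opening of a 1-azetine.

Reading across the arrow, C2-C4 breaks. C2-C7 rises to a double bond and N1-C4 rises to a double bond, while C7-N1 drops to a single bond. That leaves several open questions. How long is C2-C4 at the saddle point? How far have the other three ring bonds moved by then? Do all of these changes happen in a single stage? What happens to the charge at the two ends of the breaking bond? How high is the climb, and where does the step end?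

For the bonding numbers, the bond orders are of Wiberg's kind, in the IAO basis and the charges are IAO charges, at B3LYP-D3(BJ)/def2-SVP. The breaking bond runs from a C2-C4 distance of 1.55 Å at the reactant end of the path to a C2-C4 distance of 2.14 Å at the transition state. This structure has a single imaginary frequency of 691i cm-1. The saddle point shows C2-C4 with a bond order of 0.52 at the transition state, and C2-C4 stands at 49% of its change in bond order. The other three ring bonds come out as C2-C7 with a bond order of 1.32, N1-C4 with a bond order of 1.35 and C7-N1 with a bond order of 1.44. Placing this point on the path, the saddle point is central, and along the path the bonds change in one stage.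

Now the two ends of the breaking bond. The calculation places -0.30 e on C2 at the reactant end of the path and -0.37 e on C2 at the transition state. At the other end it places 0.21 e on C4 at the reactant end of the path and 0.23 e on C4 at the transition state.

On to the energies: energies are given in free energy (harmonic, 1 atm) at ωB97M-V/def2-TZVP//B3LYP-D3(BJ)/def2-SVP in the gas phase, unless something else is named, and a barrier is counted from the reactant at its lowest located minimum. For the climb, the calculation gives a barrier in free energy (harmonic, 1 atm) above the reactant at its lowest located minimum at ωB97M-V/def2-TZVP//B3LYP-D3(BJ)/def2-SVP in the gas phase that comes to 41.4 kcal/mol. The step ends with a reaction energy in free energy (harmonic, 1 atm) between the separate, relaxed molecules of the two sides at ωB97M-V/def2-TZVP//B3LYP-D3(BJ)/def2-SVP in the gas phase that comes to -1.6 kcal/mol.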